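All the forecaster had was the drawing, the list of bonds that change and the question asked; it saw none of the calculation's numbers. Reading this the way a synthetic chemist reads a scheme, start with the drawing: `C1N([C@@H](CC1)COC)Cc1c[nH]c2[c:9](nc(N)nc12)[O-:7].[CH3:1][Br:5]>>O(C)C[C@@H]1CCCN1Cc1c2nc(n[c:9](c2[nH]c1)[O:7][CH3:1])N.[Br-:5]`. The drawing shows an SN2 attack on an alkyl halide by an aryloxide. On the left, O7 bears the negative charge and is bonded to C9 of the fused ring system, and C1 is a methyl carbon bonded to Br5. On the right, O7 is bonded to C1 and Br5 has left as bromide. One bond forms, O7-C1, and one breaks, C1-Br5. The pyrrolidine ring and its methoxymethyl group are the same on both sides.

The forecaster pictured a backside attack at the methyl carbon. It reasoned that the charge on O7 would spread over the ring nitrogens and the fused rings. The forecaster thought this spreading would make the oxygen a weaker attacker. It judged the methyl carbon easy to reach and bromide a good leaving group. A figure for the barrier was guessed from these reasons. The forecaster expected C1-Br5 to be clearly stretched at the transition state. It expected O7-C1 to be much longer there than a finished ether bond. The forecaster argued that the spread-out charge would call for a slightly closer approach than a hard oxygen anion would need.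

Behind the coordinates and energies stands OrbMol v2 (a neural network potential). Gas-phase electronic energy is meant, counted from the two partners' complex, save where noted.

How high is the climb? For this step the calculation yields a barrier that comes to 13.7 kcal/mol. The blind guess of 13.0 kcal/mol for the barrier ended up 0.7 kcal/mol too low. The path was traced from a single initial conformer.

Now for the saddle point itself. GFN2-xTB provided the Wiberg bond orders and the charges. The substrate has given up charge at the transition state, and the bromomethane has taken up charge at the saddle point. The bonds around the reacting carbon and oxygen appear there as O7-C1 with a bond order of 0.34 at the saddle point, C1-Br5 with a bond order of 0.56 and C9-O7 with a bond order of 1.37.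

Take the new carbon-oxygen bond. The product has an O7-C1 length of 1.46 Å at the product end, and the saddle point shows an O7-C1 separation of 2.01 Å in the transition state. The forecast of 2.03 Å for O7-C1 proved 0.02 Å too long.

The bond to bromine comes next. The reactant has C1-Br5 at 1.97 Å at the path's start, and the saddle point shows C1-Br5 measuring 2.38 Å at the saddle point. The guess of 2.32 Å for C1-Br5 turned out 0.06 Å too short. The potential stands in for ωB97M-V with def2-TZVPD.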